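`C/[N+:7]([O-:5])=[CH:9]/C1CC1.C[C:6]#[C:8]CO>>C[N:7]1[O:5][C:6](C)=[C:8](CO)[C@@H:9]1C1CC1`

`C/[N+:7]([O-:5])=[CH:9]/C1CC1.CS[C:8]#[C:6]C>>CS[C:8]1=[C:6](C)[O:5][N:7](C)[C@H:9]1C1CC1`

Each of the two reactions drawn here, read from left to right, is a 1,3-dipolar cycloaddition of a nitrone to an alkyne.

The hydroxymethyl member and the methylthio member start from the same nitrone. Its N7 carries a methyl group, a formal positive charge and the oxygen O5, which has a formal negative charge; N7 is double-bonded to C9, and C9 bears a hydrogen and a cyclopropyl ring. Each alkyne partner has a methyl group on C6 and a triple bond C6-C8. Two bonds form in both reactions: C9-C8 joins the nitrone carbon to the alkyne, and O5-C6 joins the nitrone oxygen to the other alkyne carbon. No bond breaks as drawn. C9-N7 drops to a single bond, and C8-C6 drops from a triple to a double bond. The one group that changes stands on C8, an atom that gains a bond: a hydroxymethyl group, attached through its carbon, in the hydroxymethyl member, and a methylthio group, attached through its sulfur, in the methylthio member. Each product is a neutral ring of five atoms, O5, N7, C9, C8 and C6, with the double bond between C6 and C8. N7 keeps its methyl group, C9 its cyclopropyl ring and C6 its methyl group, and C9 is now a stereocentre.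

Two barriers that lie 1.0 kcal/mol or less apart count as too close to call; one set of geometries, from B3LYP-D3(BJ)/def2-SVP, serves both levels; the barriers are told in electronic energy, in the gas phase; the two barriers have one kind of zero: the separated molecules. At B3LYP-D3(BJ)/def2-SVP one finds a barrier of 8.9 kcal/mol for the hydroxymethyl member and of 6.4 kcal/mol for the methylthio member, a gap of 2.5 kcal/mol with the methylthio member as the lower. For the hydroxymethyl member the barrier at B3LYP-D3(BJ)/def2-TZVP is 14.0 kcal/mol, for the methylthio member it is 11.7 kcal/mol; the methylthio member's is the lower by 2.3 kcal/mol. The change from B3LYP-D3(BJ)/def2-SVP to B3LYP-D3(BJ)/def2-TZVP moves the hydroxymethyl member's barrier by +5.1 kcal/mol and the methylthio member's by +5.3 kcal/mol; the gap, the methylthio member's barrier less the hydroxymethyl member's, goes from -2.5 kcal/mol to -2.3 kcal/mol: a move of 0.2 kcal/mol. With 266 pairs of 274 reactions of this class counted, 4.9 kcal/mol is the median size of a barrier's move and 0.4 kcal/mol that of a gap's; eight of ten gaps move by 0.8 kcal/mol or less; where the gap is called at B3LYP-D3(BJ)/def2-SVP, in 183 pairs, the order holds at B3LYP-D3(BJ)/def2-TZVP in 165, turns in none and is too close to call in 18; this pair is one of those counted. Where a further pair of the class comes in, carry the gap over from B3LYP-D3(BJ)/def2-SVP to B3LYP-D3(BJ)/def2-TZVP unchanged and allow 0.8 kcal/mol, which covers eight cases of ten; a single barrier is another matter: its median move, 4.9 kcal/mol, is at least twice the gap's, 0.4 kcal/mol; these numbers leave aside how near either level comes to the truth. This pair's own move of the gap, 0.2 kcal/mol, lies within the 0.8 kcal/mol of eight in ten; the methylthio member has the lower barrier at B3LYP-D3(BJ)/def2-SVP and at B3LYP-D3(BJ)/def2-TZVP alike: the order holds.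

How often such an estimate holds was counted on some computed cases of the class; for further cases it may hold less often.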